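`CC/[N:7]=[C:4](\C)[O:8][C:1](=O)c1ccc([N+](=O)[O-])cc1`

Both reactions share one skeleton and one event. An ethyl group sits on N7 and a methyl group on C4. C4 is joined to N7 by a double bond and to O8 by a single bond, and O8 carries the carbonyl carbon C1. For the 4-nitrophenyl member the whole change is drawn as `CC/[N:7]=[C:4](\C)[O:8][C:1](=O)c1ccc([N+](=O)[O-])cc1>>CC[N:7]([C:4](C)=[O:8])[C:1](=O)c1ccc([N+](=O)[O-])cc1`. The carbonyl group migrates from oxygen to nitrogen: N7-C1 forms and O8-C1 breaks. In the same step, C4-O8 rises to a double bond and C4-N7 drops to a single bond. The product `CC[N:7]([C:4](C)=[O:8])[C:1](=O)c1ccc([N+](=O)[O-])cc1` has N7 bonded to the ethyl group, to C4 and to C1.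

What differs is the ring on C1. The partner of the first reactant is `CC/[N:7]=[C:4](\C)[O:8][C:1](=O)c1ccccc1Cl`, the 2-chlorophenyl member. In the 4-nitrophenyl member the ring bears a nitro group para to C1; in the 2-chlorophenyl member it bears a chlorine ortho to C1. C1 gains one bond and loses another, and the ring is bonded directly to it. The varied group therefore stands on a reacting atom, at one remove in the ring from the substituent itself.

Two questions are open. Does this exchange alter the barrier, and in which direction? And what happens at the saddle point to the bonds around C1?

Unless something else is named, an energy here is an electronic energy at ωB97M-V/def2-TZVP on geometries from B3LYP-D3(BJ)/def2-SVP in the gas phase and a barrier is counted from the reactant at its lowest located minimum. For the two barriers, from the 2-chlorophenyl member to the 4-nitrophenyl member the barrier in electronic energy above the reactant at its lowest located minimum at ωB97M-V/def2-TZVP//B3LYP-D3(BJ)/def2-SVP in the gas phase goes up by 2.6 kcal/mol, from 17.9 kcal/mol to 20.5 kcal/mol.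

Now the two transition states. By bond order is meant the Wiberg bond order in the IAO basis, by charge the IAO charge, at B3LYP-D3(BJ)/def2-SVP. The ring sits on C1, and the bond to ask about at the outset is the new one to nitrogen. The optimised saddle points show an N7-C1 distance of 1.83 Å at the transition state of the 4-nitrophenyl member and an N7-C1 distance of 1.86 Å at the transition state of the 2-chlorophenyl member.

C1 also loses its bond to O8. That distance belongs with the charges on the three atoms N7, O8 and C1: the two members are about the same in the O8-C1 distance, the charge on N7, the charge on O8 and the charge on C1, all at the transition state.

How evenly do the two bond changes run in the nitro-bearing member? At the transition state of the 4-nitrophenyl member, O8-C1 and N7-C1 are about equally far along. As for the place of the saddle point on the path, the transition state is central in both members.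

Where does each member end? Both products hold the new bond at N7 and the new carbonyl group at C4, and the calculation sets them side by side: the reaction energy in electronic energy between the reactant and the product, each at its lowest located minimum at ωB97M-V/def2-TZVP//B3LYP-D3(BJ)/def2-SVP in the gas phase for the 4-nitrophenyl member, -13.3 kcal/mol, is higher than that for the 2-chlorophenyl member, -17.8 kcal/mol.

A second pair of barriers comes from the method that supplied the geometries: the barrier in electronic energy above the reactant at its lowest located minimum at B3LYP-D3(BJ)/def2-SVP in the gas phase for the 2-chlorophenyl member, 16.4 kcal/mol, is lower than that for the 4-nitrophenyl member, 19.6 kcal/mol.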